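On seeing `CCOC(=O)[C:5]1=[C:8](c2ccccc2)[O:1][C:9](=[O:6])[C:7]1=[O:2]>>CCOC(=O)[C:5]([C:8](c1ccccc1)=[O:1])=[C:7]=[O:2].[C-:9]#[O+:6]`, the forecaster thought of a five-membered ring giving up one of its carbons, C9, along with the oxygen O6 that it carries.

The step drawn here, read from left to right, is a loss of carbon monoxide from a furan-2,3-dione to an alpha-oxoketene.

What can be read off the drawing comes first. The ring runs O1, C9, C7, C5, C8 and back to O1. C9 and C7 each carry a carbonyl oxygen, C5 carries the ethyl ester group and C8 carries the phenyl group. Two bonds must break, O1-C9 and C9-C7. On the right of the arrow, O1 is a ketone oxygen on C8, and C7 is the ketene carbon between C5 and O2. Three questions come next: how long the two breaking bonds are at the transition state, where that state stands on the path, and how high it lies.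

The forecaster reasoned that C7 should take up the electron density left on it by forming the cumulated double bond to C5. It reasoned that this would make the stretching of C9-C7 the leading motion. The forecaster thought that the lone pair on O1 could feed into the departing carbon monoxide, so O1-C9 would lengthen more slowly. The forecaster expected C9-C7 to be stretched past the point of being a bond, while it expected O1-C9 to be only moderately lengthened. The forecaster concluded that the transition state should sit midway along the path because one bond would be advanced and the other would not. The forecaster inferred a barrier from the built-in driving force of the ring, and it reasoned that the ester on C5 should ease the climb.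

Take the ring oxygen's bond to C9. The optimised geometries take it from O1-C9 at 1.39 Å at the reactant end of the path to O1-C9 at 2.07 Å at the transition state. The forecast of 1.75 Å for O1-C9 was 0.32 Å too short.

The carbon-carbon bond is the second length to check. Its history runs from C9-C7 at 1.55 Å at the reactant end of the path to C9-C7 at 2.09 Å at the transition state. The forecast of 2.05 Å for C9-C7 was 0.04 Å too short, which counts as a hit.

Lengths alone leave open how much of each bond remains. Bond orders are Wiberg bond orders in the IAO basis and charges are IAO charges, at B3LYP-D3(BJ)/def2-SVP. The two breaking bonds show a bond order of 0.24 for O1-C9 at the transition state and a bond order of 0.35 for C9-C7. Around them the ring has a bond order of 1.61 for O1-C8, a bond order of 1.38 for C7-C5 and a bond order of 1.12 for C5-C8. The carbonyl groups contribute a bond order of 2.40 for C9-O6 and a bond order of 1.99 for C7-O2.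

What happens to the charge on the departing carbon? The path takes it from C9 with a charge of 0.47 e at the reactant end of the path to C9 with a charge of 0.27 e at the transition state. Its ring neighbour goes from C7 with a charge of 0.30 e at the reactant end of the path to C7 with a charge of 0.44 e at the transition state.

Where, then, does the saddle point stand? O1-C9 has covered 76% of the way to its product bond order, and C9-C7 has covered 60% of the way to its product bond order. The forecast that C9-C7 would lead does not hold: O1-C9 is further along. On average the two breaking bonds stand at 68% of their change in bond order. Along the path the bonds change in one stage. The blind forecast that the transition state would be central does not hold: this is a late transition state.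

How high is the climb? What follows is electronic energy at B3LYP-D3(BJ)/def2-TZVP on geometries from B3LYP-D3(BJ)/def2-SVP in the gas phase wherever nothing else is named, with each barrier counted from the reactant at its lowest located minimum. The right side of the arrow comes with a reaction energy in electronic energy between the separate, relaxed molecules of the two sides at B3LYP-D3(BJ)/def2-TZVP//B3LYP-D3(BJ)/def2-SVP in the gas phase that comes to 14.5 kcal/mol.

Next the medium. Going from the gas phase to the SMD (solvation model based on density) continuum model of acetonitrile at B3LYP-D3(BJ)/def2-SVP, in electronic energy, raises the barrier, counted from the reactant at its lowest located minimum, by 2.5 kcal/mol. Going from the gas phase to the SMD (solvation model based on density) continuum model of toluene at B3LYP-D3(BJ)/def2-SVP, in electronic energy, raises the barrier, counted from the reactant at its lowest located minimum, by 2.0 kcal/mol.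

What do the other functionals and the other basis set give for the gas-phase number? With the saddle point and the minima on both sides kept as optimised at B3LYP-D3(BJ)/def2-SVP, the barrier in electronic energy above the reactant at its lowest located minimum in the gas phase comes to 31.2 kcal/mol at B3LYP-D3(BJ)/def2-SVP, 37.6 kcal/mol at PBE0-D3(BJ)/def2-SVP, 34.0 kcal/mol at PBE0-D3(BJ)/def2-TZVP, 35.3 kcal/mol at ωB97X-D/def2-SVP and 26.8 kcal/mol at B3LYP-D3(BJ)/def2-TZVP. The blind forecast of 31.0 kcal/mol for the barrier in electronic energy above the reactant at its lowest located minimum at B3LYP-D3(BJ)/def2-TZVP//B3LYP-D3(BJ)/def2-SVP in the gas phase was 4.2 kcal/mol too high.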